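`O=[C:9]=[CH:8]Br.COC(=O)[CH:7]=[O:4]>>COC(=O)[C@@H:7]1[C@@H:8](Br)[C:9](=O)[O:4]1`

`O=[C:9]=[CH:8]F.COC(=O)[CH:7]=[O:4]>>COC(=O)[C@@H:7]1[C@@H:8](F)[C:9](=O)[O:4]1`

The two reactions drawn here belong to one class: read from left to right, each is a [2+2] cycloaddition of a ketene with a carbonyl compound to a beta-lactone.

One change separates the two drawings: the bromo member has a bromine on C8 where the fluoro member has a fluorine. Every other atom is the same in both. In each ketene, C8 carries that halogen and one hydrogen and is double-bonded to C9, and C9 is also double-bonded to its own oxygen. The partner is one molecule for both reactions: an aldehyde, with C7 double-bonded to O4, one hydrogen on C7, and a methyl ester group as the other substituent on C7. Two bonds form, C8-C7 and C9-O4, in both members. Nothing breaks as drawn: C8-C9 drops to a single bond, and C7-O4 drops to a single bond. The halogen sits directly on a reacting atom: C8 is one end of the new C8-C7 bond. The ester group sits on C7, the other end of that bond, and its own bonds stay as drawn. Each product is a beta-lactone, a four-membered ring of three carbons and one oxygen. Around that ring run C7, C8, C9 and O4, and C9 keeps its outer oxygen as the lactone carbonyl.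

All barriers here are electronic energies in the gas phase; both members' barriers are counted from the separated molecules; two barriers that lie 1.0 kcal/mol or less apart count as too close to call; both levels are asked on one set of geometries, optimised at B3LYP-D3(BJ)/def2-SVP.

For the bromo member the barrier at B3LYP/def2-SVP is 17.9 kcal/mol, for the fluoro member it is 10.6 kcal/mol: the fluoro member has the lower one, by 7.3 kcal/mol.

The bromo member comes to a barrier of 12.8 kcal/mol at B3LYP-D3(BJ)/def2-SVP, the fluoro member to one of 6.1 kcal/mol; the gap is 6.7 kcal/mol, and the lower barrier is the fluoro member's.

Between B3LYP/def2-SVP and B3LYP-D3(BJ)/def2-SVP the two barriers move by -5.1 kcal/mol (the bromo member) and -4.5 kcal/mol (the fluoro member); the gap, the fluoro member's barrier less the bromo member's, goes from -7.3 kcal/mol to -6.7 kcal/mol: a move of 0.6 kcal/mol.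

Among 461 counted pairs that 357 reactions of the class form, a gap moves by 0.7 kcal/mol in the median where a barrier moves by 5.6 kcal/mol (sizes alone), and by 1.4 kcal/mol or less in eight pairs of ten; where the gap is called at B3LYP/def2-SVP, in 356 pairs, the order holds at B3LYP-D3(BJ)/def2-SVP in 318, turns in 1 and is too close to call in 37; this pair is one of those counted.

Turning to a further pair of the class, the gap at B3LYP/def2-SVP stands for the gap at B3LYP-D3(BJ)/def2-SVP, give or take 1.4 kcal/mol in eight cases of ten; against a gap's 0.7 kcal/mol, a barrier's own median move is 5.6 kcal/mol: twice as much or more; how true either level is lies outside these numbers.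

With 0.6 kcal/mol, the move of this pair's gap lies within the 1.4 kcal/mol that eight of ten keep; and the order stands: the lower barrier is the fluoro member's at B3LYP/def2-SVP and at B3LYP-D3(BJ)/def2-SVP.

How often such an estimate holds was counted on some computed cases of the class; for further cases it may hold less often.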